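In the six-membered ring of `OC[c:4]1nc[cH:8][n:5][n:9]1`, which holds three nitrogens, C4 carries a hydroxymethyl group and stands between N9 and the third ring nitrogen, while C8 carries a hydrogen and stands next to N5. N5 and N9 are bonded to each other, and C4 and C8 stand opposite each other in the ring. In `Fc1ccc(C[C:7]#[CH:6])cc1` the triple bond joins C6, which carries a hydrogen, to C7, which carries a methylene group linked to a para-fluorophenyl ring. The step as drawn is `OC[c:4]1nc[cH:8][n:5][n:9]1.Fc1ccc(C[C:7]#[CH:6])cc1>>OC[c:4]1nc[cH:8][c:7](Cc2ccc(F)cc2)[cH:6]1.[N:5]#[N:9]`. The step drawn here, read from left to right, is a Diels-Alder reaction of a triazine or pyridazine with an alkyne in which dinitrogen leaves in the same kinetic step. From the saddle point the path followed at this level leads down to the aromatic ring and dinitrogen; at the bicyclic adduct's geometry, far below the saddle point, it crosses a nearly flat shelf, falling only a little, without stopping at a minimum: on this path cycloaddition and loss of dinitrogen are one step. The alkyne carbons bond across the ring: C4-C6 forms between the hydroxymethyl-bearing carbon and the terminal alkyne carbon, and C8-C7 forms between the ring carbon with its hydrogen and the alkyne carbon with the methylene group. On the far side of the ring, C4-N9 and N5-C8 break. That frees the N5-N9 pair, drawn as an aromatic bond in the triazine, as the triple bond of `N#N`. What is new in `OC[c:4]1[cH:6][c:7](Cc2ccc(F)cc2)[cH:8]cn1` is a pyridine ring of five carbons and one nitrogen, in which the former triple bond C6-C7 is a ring bond. C4 bears the hydroxymethyl group with C6 and its hydrogen as a neighbour, and C7 bears the para-fluorobenzyl group with C8 and its hydrogen as a neighbour. The geometries come from B3LYP-D3(BJ)/def2-SVP; the barriers, electronic energies in the gas phase, count from the separated molecules. This step's barrier reads 26.6 kcal/mol at B3LYP/def2-SVP and 15.2 kcal/mol at B3LYP-D3(BJ)/def2-SVP, a move by -11.4 kcal/mol. Computed alike, 296 steps of its class show a median move of -10.0 kcal/mol; between -11.9 kcal/mol and -8.5 kcal/mol fall eight of ten moves: this step lies inside that span. The class's median added to the barrier at B3LYP/def2-SVP estimates the barrier at B3LYP-D3(BJ)/def2-SVP for a next step computed alike, 1.9 kcal/mol being the allowance: for eight of ten or more of the counted steps the allowance was enough. Taken as it is, this step's barrier at B3LYP/def2-SVP misses the one at B3LYP-D3(BJ)/def2-SVP by 11.4 kcal/mol; counting the median in, the sum is 16.6 kcal/mol, the distance 1.4 kcal/mol: within the allowance. The 296 steps counted include this step.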